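`C[c:7]1[n:10][cH:2][cH:8][n:11][n:4]1.CC/[CH:9]=[CH:1]/C=O`

Start with the groups on the reacting atoms. C7 carries a methyl group and stands between N4 and N10, while C8 carries a hydrogen and stands between C2 and N11. Both atoms belong to the ring of `C[c:7]1[n:10][cH:2][cH:8][n:11][n:4]1`. That ring has six atoms, three of them nitrogen. In the other molecule, `CC/[CH:9]=[CH:1]/C=O`, C9 carries an ethyl group and C1 carries the aldehyde group, and a double bond joins these two carbons.

What has to happen to give the bicyclic adduct? Two new bonds form: C7-C9 and C8-C1. C9-C1 drops to a single bond. In the ring, C7-N4, C7-N10, N11-C8 and C2-C8 drop to single bonds, while N4-N11 and N10-C2 rise to double bonds.

What would you expect from these structures alone? The forecaster reasoned that the ring with its three nitrogens was electron poor. The aldehyde group should also drain electron density from the alkene. The forecaster concluded that the two molecules were poorly matched, and it expected the barrier to reflect that mismatch.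

And the two new bonds? With the methyl group on C7 and the ethyl group on C9, C7-C9 should lag. The forecaster thought that C1 was the more nucleophilic end of the alkene, so C8-C1 should change before C7-C9. The forecaster reasoned that the mismatch would force the two molecules close before any stabilization, and it expected a central transition state. The second bond should then follow with no pause on the descent, so the path should run in one stage.

Now follow the path, and fix the conventions as you set out: barriers are counted from the complex of the two partners; unless something else is named they are given in electronic energy, in the gas phase, at B3LYP-D3(BJ)/def2-SVP. For the bonds, the bond orders are of Wiberg's kind, in the IAO basis and the charges are IAO charges.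

Take the two new contacts on the climb, where at 49% of the stretch of the path in which the bonds change the electronic energy at B3LYP-D3(BJ)/def2-SVP in the gas phase is 26.5 kcal/mol above the complex of the two partners, with C7-C9 at 2.18 Å (bond order 0.33), C8-C1 at 2.15 Å (0.33).

How high is the top? The calculation gives a barrier of 27.1 kcal/mol in electronic energy above the complex of the two partners at B3LYP-D3(BJ)/def2-SVP in the gas phase, and beside it stands a barrier of 27.9 kcal/mol in electronic energy above the complex of the two partners at ωB97M-V/def2-TZVP//B3LYP-D3(BJ)/def2-SVP in the gas phase. The blind forecast of 27.0 kcal/mol for the barrier in electronic energy above the complex of the two partners at B3LYP-D3(BJ)/def2-SVP in the gas phase was 0.1 kcal/mol too low, which counts as a hit.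

Where does the transition state lie? The transition state comes at 56% of the stretch of the path in which the bonds change. On its position, the blind forecast that the transition state would be central holds: judged by how far the bond changes have come, the transition state is central.

Do the two new bonds change one after the other? C7-C9 and C8-C1 are about equally far along at the transition state. Each bond also has its own midpoint in the calculation: C7-C9 reaches half of its change at 59% of the stretch of the path in which the bonds change, and C8-C1 reaches half of its change at 60% of that stretch. Now the sequence: the blind forecast that C8-C1 would change before C7-C9 along the path does not hold: along the path C7-C9 and C8-C1 change together.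

On the descent, the same two bonds are worth a second look: at 77% of the stretch of the path in which the bonds change the electronic energy at B3LYP-D3(BJ)/def2-SVP in the gas phase is 19.9 kcal/mol above the complex of the two partners, with C7-C9 at 1.90 Å (bond order 0.69), C8-C1 at 1.86 Å (0.69).

And the profile as a whole? The blind forecast that the path would run in one stage holds: the path runs in one stage.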